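Which bonds have to be made and broken, atom label by atom label, in `C[Si](C)(C)C/[N:8]=[CH:4]/[CH:3]=[N+:2]=[N-:1]>>C[Si](C)(C)C[n:8]1[cH:4][cH:3][n:2][n:1]1`? As drawn, from left to right, this step is a ring closure of an alpha-diazoimine to a 1,2,3-triazole. The starting molecule is an open chain. At one end stands the diazo group, with N1 as its terminal nitrogen bearing the formal negative charge and N2 as its central nitrogen bearing the formal positive charge. N2 is double-bonded to C3. C3 carries one hydrogen and is singly bonded to C4, which also carries one hydrogen. C4 is the carbon of the imine, double-bonded to N8, and N8 carries a trimethylsilylmethyl group. N8-N1 forms, and that is the one new bond; no bond has to break outright. N8-C4 and C3-N2 drop to single bonds, and C4-C3 rises to a double bond. What is new in the product is a five-membered ring of N8, C4, C3, N2 and N1, with the trimethylsilylmethyl group on ring nitrogen N8 and the two formal charges gone. Gas phase, electronic energies, barriers from the reactant at its lowest located minimum; the geometries come from B3LYP-D3(BJ)/def2-SVP. This step's barrier is 7.3 kcal/mol at B3LYP-D3(BJ)/def2-SVP and 8.5 kcal/mol at B3LYP-D3(BJ)/def2-TZVP: it moves by +1.2 kcal/mol. In its class, 80 steps computed alike, the same change comes to +1.0 kcal/mol in the median and to between +0.5 kcal/mol and +1.3 kcal/mol in eight of ten: this step lies inside that span. What carries over to a next step computed alike is the barrier at B3LYP-D3(BJ)/def2-SVP plus the class's median, with an allowance of 0.5 kcal/mol, as an estimate of the barrier at B3LYP-D3(BJ)/def2-TZVP: it held in eight of ten or more of these steps. For this step the sum of 7.3 kcal/mol and the median is 8.3 kcal/mol; the barrier at B3LYP-D3(BJ)/def2-TZVP is 8.5 kcal/mol, 0.2 kcal/mol away, within the allowance; without the median the distance is 1.2 kcal/mol. This step belongs to the 80 steps counted.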